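`C/C(=[C-:4]/C)[N+:5](=[O:6])[CH3:7]`

C7-C4 to make, C7-N5 to break: read those two bonds off `C/C(=[C-:4]/C)[N+:5](=[O:6])[CH3:7]>>CC(=[C:4](C)[CH3:7])[N:5]=[O:6]`. What changes in this step is this: a carbon-carbon bond forms and a carbon-nitrogen bond breaks; the class of this step holds steps that start from one molecule, taken from a public data set and computed anew, that share one pattern of such changes with it. Membership goes by the changing bonds and by which of them share an atom, not by what else the molecule bears; the largest member has 10 non-hydrogen atoms. Now look at the reactant as drawn. It is one open-chain molecule with seven non-hydrogen atoms and two formal charges. Where does the negative charge sit? It sits on C4, a carbon with no hydrogen, which bears one methyl group and a double bond to its neighbouring carbon. That neighbour carries a methyl group of its own and N5. And the positive charge? It sits on N5, which has three partners: that same neighbouring carbon, O6 through a double bond, and the methyl carbon C7. You will notice that C4 and N5 are not bonded to each other, since one carbon stands between them. Where does C7 end up? It parts from N5 and joins C4, so the methyl group passes between the two charged atoms. The product is a neutral nitrosoalkene. New in it is the C7-C4 bond: C4 now bears two methyl groups, and N5 has lost its charge and keeps O6 and the neighbouring carbon as its partners. Electronic energies in the gas phase, barriers from the minimum at the reactant end of the path; both levels on geometries from B3LYP-D3(BJ)/def2-SVP. This step's barrier reads 24.8 kcal/mol at B3LYP-D3(BJ)/def2-SVP and 20.1 kcal/mol at ωB97M-V/def2-TZVP, a move by -4.7 kcal/mol. The 155 steps of its class computed alike show +0.3 kcal/mol in the median for that change, eight of ten between -5.1 kcal/mol and +6.3 kcal/mol: this step lies inside that span. In the median the class hardly moves, by +0.3 kcal/mol: what matters is the allowance; what carries over to a next step computed alike is the barrier at B3LYP-D3(BJ)/def2-SVP plus the class's median, with an allowance of 6.0 kcal/mol, as an estimate of the barrier at ωB97M-V/def2-TZVP: in the class itself that held for eight of ten or more of the steps. Left as it stands, this step's 24.8 kcal/mol at B3LYP-D3(BJ)/def2-SVP lies 4.7 kcal/mol from its barrier at ωB97M-V/def2-TZVP; adding the median gives 25.1 kcal/mol and leaves 5.0 kcal/mol: within the allowance; here the barrier at B3LYP-D3(BJ)/def2-SVP taken as it is lies nearer than the sum. The 155 steps counted include this step.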